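Which bonds have to be made and which broken in `CN(C)C(=O)[C@:3]12[CH:6]=[CH:8][C@H:2]([CH:4]=[CH:11]1)[CH2:10][CH2:7]2>>CN(C)C(=O)[c:3]1[cH:6][cH:8][cH:2][cH:4][cH:11]1.[CH2:10]=[CH2:7]`? Broken are C3-C7 and C2-C10, and every other change falls on a bond that is there already. As drawn, from left to right, this step is a retro-Diels-Alder loss of an alkene from a bicyclooctadiene to an arene.

What is the reactant? Take the six-membered ring of C3, C6, C8, C2, C4 and C11: you see two double bonds in it, C6-C8 and C4-C11. Across that ring runs a bridge of two methylene carbons, with C7 on C3 and C10 on C2. C3 and C2 are the two bridgehead atoms, and each of the three bridges between them has two carbons. What sits at those bridgeheads? C2 carries one hydrogen. C3 carries the dimethylamide group, joined through its carbonyl carbon. C6, C8, C4 and C11 each carry one hydrogen.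

What leaves? The bridge of C7 and C10 leaves as ethylene: the C10-C7 bond rises to a double bond, and each of these two carbons keeps its two hydrogens. What stays behind? The ring of C3, C6, C8, C2, C4 and C11 is now a benzene ring, in which C3-C6, C3-C11, C8-C2 and C2-C4 gain double-bond character, and C6-C8 and C4-C11, double as drawn in the reactant, are ring bonds of that benzene ring. C3 now bears the dimethylamide group as its one substituent, and C2 bears its hydrogen.

Gas phase, electronic energies, barriers from the reactant at its lowest located minimum; the geometries come from B3LYP-D3(BJ)/def2-SVP. This step's barrier is 29.0 kcal/mol at B3LYP-D3(BJ)/def2-SVP and 36.0 kcal/mol at ωB97M-V/def2-TZVP: it moves by +7.0 kcal/mol. For that change the class's median is +6.6 kcal/mol over 112 steps computed alike; eight of ten lie between +5.8 kcal/mol and +7.9 kcal/mol; this step lies inside that span. A next step of this class computed alike: its barrier at B3LYP-D3(BJ)/def2-SVP plus the class's median, give or take 1.3 kcal/mol, is what to expect at ωB97M-V/def2-TZVP: it held in eight of ten or more of these steps. For this step the sum is 35.6 kcal/mol and the barrier at ωB97M-V/def2-TZVP 36.0 kcal/mol: 0.4 kcal/mol apart, within the allowance; with nothing added the two barriers lie 7.0 kcal/mol apart; this step is itself among the 112 steps counted.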